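Take the two partners as drawn, and start with the groups on the atoms that will react. In `N#CC[N:6]=[N+:8]=[N-:4]` you see a chain of three nitrogens. N6 stands at one end and carries a cyanomethyl group, with a methylene between N6 and the cyano group. N8 stands in the middle with a formal positive charge, and N4 stands at the outer end with a formal negative charge and no substituent at all. Now the other partner, `COB(OC)[CH:1]=[CH2:3]`. C1-C3 is drawn as a double bond. C1 carries one hydrogen and a boron atom, and that boron carries two methoxy groups. C3 is a methylene end.

What does the whole step look like? Here it is as drawn: `N#CC[N:6]=[N+:8]=[N-:4].COB(OC)[CH:1]=[CH2:3]>>COB(OC)[C@H:1]1[N:6](CC#N)[N:8]=[N:4][CH2:3]1`. Which atom finds which partner? Read the product and you see N6 joined to C1 and N4 joined to C3. So the nitrogen with the cyanomethyl group meets the carbon with the boron, and the unsubstituted end of the nitrogen chain meets the methylene end. Two bonds form, N6-C1 and N4-C3, and you get both in the same step.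

What do you get in the end? The product `COB(OC)[C@@H:1]1[CH2:3][N:4]=[N:8][N:6]1CC#N` has a five-membered ring made of C1, N6, N8, N4 and C3. The boron group stays on C1 and the cyanomethyl group stays on N6, and those two ring atoms are neighbours. The formal charges on N8 and N4 are gone from the drawing. And between the two ends? At the saddle point the reacting atoms form a ring of five atoms.

No structure was relaxed in a solvent: each number there rests on single points at the gas-phase geometries and is set against the gas phase; energies are electronic, at B3LYP-D3(BJ)/def2-SVP, the barrier counted from the complex of the two partners; 0.5 kcal/mol or less counts as about the same. The calculation gives this ring closure a barrier of 15.8 kcal/mol in the gas phase. In the conductor-like model acetonitrile lowers the barrier by 0.8 kcal/mol and toluene lowers it by 0.4 kcal/mol: the second counts as about the same as in the gas phase. The boron on C1 keeps both of its methoxy groups in the product as drawn. In SMD acetonitrile lowers the barrier by 1.8 kcal/mol and toluene lowers it by 1.5 kcal/mol. The cyano group is drawn unchanged on both sides of the step. For toluene SMD leaves the barrier 1.1 kcal/mol below the conductor-like model's, the larger of the two gaps between the models. The charges are IAO charges. The labelled atoms are the three chain nitrogens N6, N8 and N4 and the two vinyl carbons C1 and C3: N6-C1 and N4-C3 form, N6-N8 and C1-C3 drop to a single bond, and N8-N4 is drawn as a double bond on both sides. At the transition state the labelled atoms bear 0.30 e less charge, signs aside, than at the reactant end of the path. In every 100 steps computed alike whose labelled atoms bear over 0.10 e less charge, signs aside, at the transition state, acetonitrile in the conductor-like model lowers the barrier in 31, raises it in 33 and leaves it about the same in 36: this step belongs to the 31 with the lower barrier; in SMD acetonitrile lowers this step's barrier.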